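Start with the groups around the reacting atoms in `C/[N:5]=[C:6](\c1ccc(-c2ncco2)cc1)[N:3]=[N+:9]=[N-:2]>>C[n:5]1[c:6](-c2ccc(-c3ncco3)cc2)[n:3][n:9][n:2]1`. N5 carries a methyl group and is double-bonded to C6. C6 carries two further groups: the azide chain, joined through N3, and a benzene ring. That benzene ring has an oxazole ring at the para position, joined through the oxazole carbon that stands between the ring oxygen and the ring nitrogen. I read the left side as an imidoyl azide: an imine carbon with an azide on it. The azide is a chain of three nitrogens, N3, N9 and N2, drawn with double bonds between them, a formal plus on N9 and a formal minus on the free end, N2.

Now walk along the atoms: N5, C6, N3, N9, N2. That is five atoms in a row with N5 and N2 as its two ends, so a bond between them closes a five-membered ring. The right side of the drawing is exactly that ring: a tetrazole, with one carbon and four nitrogens, the methyl group still on N5 and the benzene ring still on C6. Nothing leaves and nothing comes in, so reactant and product are isomers. N5-N2 forms, and that is the one new bond in the drawing. No bond breaks. Written with alternating single and double bonds, the tetrazole has a double bond at C6-N3 and a single bond at N5-C6. So C6-N3 gains double-bond character and N5-C6 drops to a single bond in the same step, as does N3-N9. The oxazole ring stays as it is throughout. For anyone planning to make this tetrazole, the plain question is how high the barrier to closing the ring stands.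

No structure was relaxed in a solvent: each number there rests on single points at the gas-phase geometries and is set against the gas phase; energies are electronic, at B3LYP-D3(BJ)/def2-SVP, the barrier counted from the minimum at the reactant end of the path; 0.5 kcal/mol or less counts as about the same. For this ring closure, the calculation gives a barrier of 13.0 kcal/mol in the gas phase. In acetonitrile the conductor-like model lowers the barrier by 0.5 kcal/mol and SMD lowers it by 1.2 kcal/mol: the first counts as about the same as in the gas phase. In toluene the conductor-like model lowers the barrier by 0.2 kcal/mol and SMD lowers it by 0.9 kcal/mol: the first counts as about the same as in the gas phase. Acetonitrile and toluene leave the barrier about where the other does, 0.3 kcal/mol apart, both in the conductor-like model. Charges are IAO charges. The labelled atoms are the imine nitrogen N5, the imine carbon C6 and the azide nitrogens N3, N9 and N2, and the bonds that change at them are the new bond N5-N2 along with C6-N3, N5-C6, N3-N9 and N9-N2. The labelled atoms bear 0.24 e less charge, whatever its sign, at the transition state than at the reactant end of the path. Of every 100 steps computed alike whose labelled atoms bear over 0.10 e less charge, signs aside, at the transition state, acetonitrile in the conductor-like model lowers the barrier in 31, leaves it about the same in 36 and raises it in 33: this step is one of the 36 with about the same barrier; in SMD acetonitrile lowers this step's barrier.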